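What can be trusted here before any calculation is consulted? Only the drawing, so start there. The reactant is `[CH2:4]=[CH:9]/[CH:2]=[CH:8]/CCCC[C:3](=[CH2:6])C(F)(F)F`. C3 carries the trifluoromethyl group and a double bond to C6, and C6 is a methylene end with nothing else on it. From C3 a tether of four methylene carbons runs to C8. C8 carries one hydrogen and a double bond to C2; C2 is joined by a single bond to C9, and C9 has a double bond to C4, the second methylene end. So the two reacting units hang on one chain, with C3 and C8 at the two ends of the tether.

What must change to reach the other side of the arrow? The product is `FC(F)(F)[C@@:3]12[CH2:6][CH2:4][CH:9]=[CH:2][C@@H:8]1CCCC2`, with two six-membered rings sharing one bond. In the drawing, C4-C6 and C8-C3 are the new bonds. C9-C2 rises to a double bond. C4-C9 drops to a single bond, C2-C8 drops to a single bond and C6-C3 drops to a single bond.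

The step drawn here, read from left to right, is an intramolecular Diels-Alder reaction.

The drawing stops there. It says what is joined to what, and it leaves open four things: how high the barrier stands, where on the path the transition state lies, how the two new bonds relate in time, and how many stages the path has.

What could be guessed from the structures alone? The forecaster reasoned that the trifluoromethyl group would drain electron density from the double bond on C3. It reasoned that the largest vacant lobe should fall on C6. The forecaster expected the largest filled lobe of the diene to fall on the free end C4. The forecaster concluded that C4 and C6 would be the best electronic match. It expected C8-C3 to lag, with C3 fully substituted and both atoms on the tether. It expected a single saddle with no intermediate. The forecaster assumed that the transition state would stand midway between reactant and product geometry. On the height, the forecaster reasoned that the trifluoromethyl group should activate the double bond, and that the tether should hold the partners close at some cost. The forecaster judged the barrier by weighing those two effects.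

Before any value can be weighed, the terms have to be fixed. By bond order is meant the Wiberg bond order in the IAO basis, by charge the IAO charge. What follows is electronic energy at B3LYP-D3(BJ)/def2-SVP in the gas phase wherever nothing else is named, with each barrier counted from the minimum at the reactant end of the path.

Now the path, from the reactant end. The atoms to watch are the two pairs that the new bonds join, C4 with C6 and C8 with C3. How far apart do those pairs stand a stretch into the path, and what energy goes with that? 24% into the stretch of the path in which the bonds change, the electronic energy at B3LYP-D3(BJ)/def2-SVP in the gas phase stands at 16.1 kcal/mol above the minimum at the reactant end of the path; C4-C6 is 2.45 Å long (bond order 0.15), C8-C3 is 2.65 Å long (0.10).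

The next thing to ask is where the highest point comes. The transition state comes at 44% of the stretch of the path in which the bonds change. How high is that saddle, and does the figure depend on the method? The calculation gives a 20.2 kcal/mol barrier in electronic energy above the minimum at the reactant end of the path at B3LYP-D3(BJ)/def2-SVP in the gas phase. Beside it stands a 26.0 kcal/mol barrier in electronic energy above the minimum at the reactant end of the path at ωB97M-V/def2-TZVP//B3LYP-D3(BJ)/def2-SVP in the gas phase. For the height, the blind forecast of 24.0 kcal/mol for the barrier in electronic energy above the minimum at the reactant end of the path at B3LYP-D3(BJ)/def2-SVP in the gas phase came out 3.8 kcal/mol too high. Turning to the position of the saddle, the blind forecast that the transition state would be central does not hold: judged by how far the bond changes have come, the transition state is early.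

Next comes timing: how do the two new bonds compare along the stretch? C4-C6 reaches half of its change at 49% of the stretch of the path in which the bonds change, and C8-C3 reaches half of its change at 58% of that stretch. As for sequence, the blind forecast that C4-C6 would change before C8-C3 along the path has the numbers leaning its way: they put C4-C6 ahead, though not by enough on every measure for a firm call.

Is there a resting place along the way, an intermediate between reactant and product? The forecast that the path would run in one stage holds: the path has a single stage.

One more look at the molecule remains. What do the pairs C4 with C6 and C8 with C3 look like near the close of the stretch in which the bonds change? 97% into the stretch of the path in which the bonds change, the electronic energy at B3LYP-D3(BJ)/def2-SVP in the gas phase stands at 21.6 kcal/mol below the minimum at the reactant end of the path; C4-C6 is 1.58 Å long (bond order 0.98), C8-C3 is 1.86 Å long (0.86). The point at 97% of that stretch is not the path's end: its energy stands 17.6 kcal/mol above the minimum at the product end of the path. The whole step has a reaction energy in electronic energy between the minima at the two ends of the path at B3LYP-D3(BJ)/def2-SVP in the gas phase that comes to -39.2 kcal/mol.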